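Which bonds have to be made and broken in `Cl[C:3]#[N+:7][O-:4].C[C:2](c1ncco1)=[O:5]>>C[C@:2]1(c2ncco2)[O:4][N:7]=[C:3](Cl)[O:5]1`, and how far does its barrier depend on the kind of calculation?

The step drawn here, read from left to right, is a 1,3-dipolar cycloaddition of a nitrile oxide to a carbonyl group.

Two bonds have to be made, C3-O5 and O4-C2, and the drawing shows none broken outright. Two existing bonds change their drawn order: C3-N7, a triple bond in the reactant, becomes a double bond, and O5-C2 drops to a single bond. Now take the partners in turn. In `[O-:4][N+:7]#[C:3]Cl` a chain runs from the chlorine through C3 and N7 to O4, with a formal positive charge on N7 and a formal negative charge on O4. In `C[C:2](=[O:5])c1ncco1` the carbonyl carbon C2 carries a methyl group and an oxazole ring, joined through the ring carbon that lies between the ring's nitrogen and oxygen, and O5 is the carbonyl oxygen. New in `C[C@:2]1(c2ncco2)[O:4][N:7]=[C:3](Cl)[O:5]1` is a five-membered ring of C2, O4, N7, C3 and O5, with both formal charges gone. C2 now bears two oxygens, the methyl group and the oxazole ring, and C3 bears the chlorine, O5 and a double bond to N7.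

Geometries from B3LYP-D3(BJ)/def2-SVP; on them electronic energies in the gas phase, barriers from the separated molecules. Between B3LYP-D3(BJ)/def2-SVP and ωB97M-V/def2-TZVP this step's barrier moves by +3.0 kcal/mol: from 6.8 kcal/mol to 9.8 kcal/mol. For that change the class's median is +2.2 kcal/mol over 69 steps computed alike; eight of ten lie between +1.5 kcal/mol and +3.0 kcal/mol; this step lies at the upper edge of that span. The barrier at ωB97M-V/def2-TZVP of a next step computed alike is estimated by its barrier at B3LYP-D3(BJ)/def2-SVP with the class's median added, give or take 0.8 kcal/mol: of the steps counted, eight of ten or more bear that out. Taken as it is, this step's barrier at B3LYP-D3(BJ)/def2-SVP misses the one at ωB97M-V/def2-TZVP by 3.0 kcal/mol; once the median is added the distance is 0.8 kcal/mol (the sum: 9.0 kcal/mol): within the allowance. This step is itself among the 69 steps counted.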